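`O[CH:8]=[CH2:1].O=[C:9]=[N:4][CH3:7]>>O=[C:9]1[N:4]([CH:8](O)[CH3:1])[CH2:7]1` is the first reaction, and `C/[CH:5]=[CH:3]\O.C[C:11](C)=[NH:13]>>C[C:11]1(C)[NH:13][C@@H:3](O)[C@H:5]1C` is the second reaction. Do the barrier of vinyl alcohol with methyl isocyanate and the barrier of propenol with acetone imine lie as far apart in free energy as they do in electronic energy?

The first reaction takes vinyl alcohol and methyl isocyanate. Vinyl alcohol is a two-carbon chain with a double bond: C8 bears the hydroxyl group, and C1 is the methylene end. Methyl isocyanate is a chain of atoms from the methyl carbon C7 through N4 to C9, and C9 holds a double bond to N4 and a double bond to its oxygen. H7 is one of the hydrogens of that methyl group.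

Three bonds form here: C8-N4, C7-C9 and C1-H7. One bond breaks: C7-H7. N4-C9 drops to a single bond, and C8-C1 drops to a single bond. Read atom by atom, H7 moves from C7 to C1, while C7 stays on N4 and takes on C9 as a new neighbour.

At the end C7, N4 and C9 make up a ring of three atoms, with the oxygen on C9 as a carbonyl group. N4 bears C8 outside that ring. C8 holds the hydroxyl group, and C1 has become a methyl group with the former H7 as one of its hydrogens. The methyl group of the start is now a ring methylene, C7. The double bond of vinyl alcohol and the isocyanate group are gone, and a carbonyl group inside a ring stands in their place.

The second reaction takes propenol and acetone imine. In propenol the double bond joins C3 and C5: C3 bears the hydroxyl group and C5 bears a methyl group. Acetone imine has C11 carrying two methyl groups and a double bond to N13, and N13 bears a hydrogen.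

Two bonds form here: C11-C5 and N13-C3. C3-C5 drops to a single bond, and C11-N13 drops to a single bond. No bond breaks in the drawing, and every hydrogen stays on the atom that held it at the start.

The product has a ring of four atoms, running C11, N13, C3, C5 and back to C11. C11 keeps its two methyl groups, N13 its hydrogen, C3 its hydroxyl group and C5 its methyl group. Both double bonds of the start are gone, and every ring bond is a single bond.

Both reactions begin from a carbon-carbon double bond with a hydroxyl group on one end, and in both that hydroxyl-bearing carbon ends up bonded to nitrogen. The other carbon of the double bond takes on a hydrogen in the first reaction and a carbon in the second reaction. The new ring of the first reaction holds neither carbon of the old double bond, and the new ring of the second reaction holds both. At the saddle point the reacting atoms form a ring of six atoms in the first reaction and a ring of four atoms in the second reaction.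

In the first reaction the hydrogens sit on the hydroxyl oxygen, on both carbons of the double bond and on the methyl group of the isocyanate. In the second reaction they sit on the hydroxyl oxygen, on both carbons of the double bond, on the methyl groups and on the imine nitrogen. Drawn side by side, in the first reaction a hydrogen is among the atoms whose bonds form or break, in the second reaction none is; both start from two molecules and end as one; the two are paired because their electronic barriers lie within 5.0 kcal/mol, their heavy atoms within three, they share no molecule and are not of one class.

The level is ωB97M-V/def2-TZVP on geometries from B3LYP-D3(BJ)/def2-SVP in the gas phase throughout; each barrier is counted from the separated molecules. Temperature 298.15 K; zero-point and thermal terms from a frequency calculation at B3LYP-D3(BJ)/def2-SVP.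

From electronic energy to free energy, the first reaction's barrier in kcal/mol reads 62.0 (electronic energy), 60.9 (zero-point energy added), 59.9 (enthalpy), 73.2 (free energy, harmonic, 1 atm), 71.2 (free energy, low modes after Grimme, 1 M).

The second reaction's barrier in kcal/mol: electronic energy 58.7; with zero-point energy 59.3; enthalpy 58.3; free energy (harmonic, 1 atm) 72.7; free energy (low modes after Grimme, 1 M) 70.8.

From 1 atm to 1 M both free-energy barriers fall by 1.9 kcal/mol at 298.15 K (RT ln 24.46): in each reaction two molecules become one saddle point. Apart from the standard state, the last step moves the first reaction's barrier by -0.1 and the second's by 0.0 kcal/mol: the low modes' treatment after Grimme.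

In electronic energy the first reaction's barrier is the higher by 3.3 kcal/mol; in free energy (low modes after Grimme, 1 M) the two lie within 1.0 kcal/mol of each other: the gap has closed to within that mark. Zero-point energy gives -1.7, the step to enthalpy 0.0, the step to free energy -1.1 and the last step -0.1 kcal/mol to the first reaction's barrier less the second's: in sum -2.9 kcal/mol, from +3.3 kcal/mol in electronic energy to +0.4 kcal/mol in free energy (low modes after Grimme, 1 M); a plus raises the first reaction's barrier against the second's. Of the four steps zero-point energy moves the gap most; in 57 of every 100 pairs of this kind (a hydrogen at the changing bonds in one reaction alone; both from two molecules to one) chosen as this one is, computed alike, in which one step leads at all, the same step leads. Adding zero-point energy moves the first reaction's barrier by -1.1 and the second reaction's by +0.6 kcal/mol: the first reaction's step is the lower.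

C7-H7 sits in the methyl group of methyl isocyanate, where C7 is bonded to N4. Before anything changes the first reaction has seven bonds to hydrogen as drawn, the second thirteen. Above 2,500 cm-1 the first reaction has seven modes in the two separate molecules and six at the saddle point, the second thirteen and thirteen; in both the first count equals the number of bonds to hydrogen atoms; the first reaction has one such mode fewer at its saddle point and one bond to hydrogen that breaks, C7-H7; the second reaction has none fewer and none that breaks.

Of the two zero-point steps the modes above 2,500 cm-1 give -4.4 in the first reaction and -0.1 kcal/mol in the second, the lower in the first reaction; all other modes together give +3.3 in the first and +0.7 kcal/mol in the second.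

As in 67 of 100 pairs of this kind, the reaction with a hydrogen among the atoms whose bonds form or break has the lower zero-point step; this share is counted over all pairs of the kind, and asks only which zero-point step is the lower.

The modes above 2,500 cm-1 are the stretches of the bonds to hydrogen; in the first reaction the hydrogen whose bond breaks has no such stretch at the saddle point, and that stretch's zero-point energy comes off the barrier; of the gap of 4.3 kcal/mol that the modes above 2,500 cm-1 put between the two zero-point steps, all other modes together close 2.6 kcal/mol again.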